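A: Look at the groups around the reacting atoms in `Clc1ccc([C:8]2=[C:2](Cl)[C@H:5]3CC[C@@H:4]2[C:3]3=[O:1])cc1>>[O+:1]#[C-:3].Clc1ccc([C:8]2=[CH:4]CC[CH:5]=[C:2]2Cl)cc1`. The carbonyl carbon C3 carries O1 and is bonded to C4 and C5, the two ring-junction carbons. C5 stands next to C2, which bears a chlorine. C4 stands next to C8, which bears a para-chlorophenyl group, and C2 and C8 share the drawn double bond.

B: And what does the right-hand side make of that?

A: As drawn, from left to right, this step is a cheletropic loss of carbon monoxide from a cyclic ketone to a diene.

B: Then which bonds change?

A: C5-C3 breaks and C4-C3 breaks, and C3 leaves with O1. C5-C2 rises to a double bond, C8-C4 rises to a double bond, and C2-C8 drops to a single bond. C3-O1 ends as the triple bond of the drawn product. The diene keeps a ring of six carbon atoms.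

B: Two questions, then. How high is the saddle point between these two ends? And from which starting point is that height counted?

A: One convention for what comes: unless something else is named, an energy here is an electronic energy at ωB97M-V/def2-TZVP on geometries from B3LYP-D3(BJ)/def2-SVP in the gas phase, and a barrier is counted from the reactant at its lowest located minimum. For this ketone the calculation finds a 38.8 kcal/mol barrier in electronic energy above the reactant at its lowest located minimum at ωB97M-V/def2-TZVP//B3LYP-D3(BJ)/def2-SVP in the gas phase.

B: The reactant at its lowest located minimum is one zero. The path has a reactant end of its own as well. What does a count from that end give?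

A: Counted that way, the climb comes out as a 38.2 kcal/mol barrier in electronic energy above the minimum at the reactant end of the path at ωB97M-V/def2-TZVP//B3LYP-D3(BJ)/def2-SVP in the gas phase.

B: Now keep the geometries and change the level. Is the height the same number at every level?

A: On the geometries optimised at B3LYP-D3(BJ)/def2-SVP, the saddle point's and those of the minima on both sides, the barrier in electronic energy above the reactant at its lowest located minimum in the gas phase comes to 36.6 kcal/mol at B3LYP-D3(BJ)/def2-SVP, 34.9 kcal/mol at B3LYP-D3(BJ)/6-31G(d), 43.4 kcal/mol at PBE0-D3(BJ)/def2-SVP, 41.1 kcal/mol at ωB97X-D/6-311+G(d,p) and 38.8 kcal/mol at ωB97M-V/def2-TZVP.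

B: And each shift, taken against the level of the geometries themselves?

A: Set against B3LYP-D3(BJ)/def2-SVP, B3LYP-D3(BJ)/6-31G(d)//B3LYP-D3(BJ)/def2-SVP lowers the barrier, counted from the reactant at its lowest located minimum, by 1.7 kcal/mol, both in electronic energy in the gas phase.

B: The next one?

A: Set against B3LYP-D3(BJ)/def2-SVP, PBE0-D3(BJ)/def2-SVP//B3LYP-D3(BJ)/def2-SVP raises the barrier, counted from the reactant at its lowest located minimum, by 6.8 kcal/mol, both in electronic energy in the gas phase.

B: And the remaining one?

A: Set against B3LYP-D3(BJ)/def2-SVP, ωB97X-D/6-311+G(d,p)//B3LYP-D3(BJ)/def2-SVP raises the barrier, counted from the reactant at its lowest located minimum, by 4.5 kcal/mol, both in electronic energy in the gas phase.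

B: Where does the step lead, once the carbon monoxide and the diene stand on the far side of the saddle point?

A: The path closes with a reaction energy in electronic energy between the minima at the two ends of the path at B3LYP-D3(BJ)/def2-SVP in the gas phase that comes to 10.2 kcal/mol. Its ends also show a reaction energy in electronic energy between the minima at the two ends of the path at ωB97M-V/def2-TZVP//B3LYP-D3(BJ)/def2-SVP in the gas phase that comes to 7.2 kcal/mol.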